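Faced with the reaction `C/[N+:5]([CH2-:9])=[CH:3]/[C:2](C)=[O:4].N#CC[CH:10]=[CH2:1]>>C[N:5]1[CH2:9][C@@H:10](CC#N)[CH2:1][C@@H:3]1[C:2](C)=[O:4]`, the forecaster reasoned that an unsymmetrical dipole was meeting a simple terminal alkene. The step drawn here, read from left to right, is a 1,3-dipolar cycloaddition of an azomethine ylide to an alkene. Of the two reacting molecules, partner A is `[CH2-:9]/[N+:5](C)=[CH:3]\[C:2](C)=[O:4]`, which bears C2, C3, O4, N5 and C9, and partner B is `[CH2:1]=[CH:10]CC#N`, which bears C1 and C10. In partner A, N5 carries a methyl group, C9 is a bare methylene end and C3 bears the acetyl group. In partner B, C1 is the unsubstituted end of the double bond and C10 bears the cyanomethyl group, with the cyano group one carbon removed from the alkene. The two bonds that form are C3-C1 and C9-C10, and C1-C10 and C3-N5 each drop to a single bond. The product as drawn contains a five-membered ring with one nitrogen atom and keeps the acetyl and cyanomethyl groups.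

The forecaster reasoned that the acetyl group would stabilise the dipole by conjugation. It reasoned that the distant cyano group would leave the alkene essentially unactivated. The forecaster expected a barrier raised somewhat above that of an activated alkene, because of these two features. The forecaster expected C3-C1 to be the shorter bond at the saddle point, because C1 carried no substituent. It expected C9-C10 to be the longer one, because the substituent on C10 would hold that bond back. The forecaster concluded that the transition state would sit early, because the loss of conjugation in the dipole should be small and the bonds should still be far from their final lengths.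

The calculation allows these points to be taken one at a time. The transition state it locates is endo, with the acetyl carbonyl group s-cis to the reacting C3-N5 double bond. The path has a single stage.

The geometry is the natural place to begin. For C3-C1 the optimised structure has a C3-C1 distance of 2.43 Å at the transition state. The forecast of 2.20 Å for C3-C1 was 0.23 Å too short. For C9-C10 the calculation gives a C9-C10 distance of 2.24 Å. The forecast of 2.45 Å for C9-C10 was 0.21 Å too long. The yardstick for both comes from a C3-C1 distance of 1.53 Å at the product end of the path and a C9-C10 distance of 1.56 Å.

Next comes the bonding itself. Bond orders are Wiberg bond orders in the IAO basis and charges are IAO charges, at B3LYP-D3(BJ)/def2-SVP. The two new connections stand at C3-C1 with a bond order of 0.28 at the transition state and C9-C10 with a bond order of 0.36. The alkene part has C1-C10 with a bond order of 1.56. Within partner A the computed values are C9-N5 with a bond order of 1.34, C3-C2 with a bond order of 1.13 and C2-O4 with a bond order of 1.70. C3-C1 has covered 28% of the way to its product bond order, and C9-C10 has covered 37% of the way to its product bond order. On average the two forming bonds stand at 33% of their change in bond order, with a synchronicity of 0.86 at the transition state. The blind forecast that the transition state would be early holds: the saddle point is early.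

Then there are the frontier orbitals. Partner A has the HOMO of partner A at -5.2 eV at B3LYP-D3(BJ)/def2-SVP and the LUMO of partner A at -1.3 eV at B3LYP-D3(BJ)/def2-SVP. Partner B has the HOMO of partner B at -7.7 eV at B3LYP-D3(BJ)/def2-SVP and the LUMO of partner B at -0.2 eV at B3LYP-D3(BJ)/def2-SVP. The gap from the HOMO of partner B to the LUMO of partner A at B3LYP-D3(BJ)/def2-SVP, 6.5 eV, is larger than the gap from the HOMO of partner A to the LUMO of partner B at B3LYP-D3(BJ)/def2-SVP, 5.0 eV.

What remains is the energy of the step. Unless something else is named, an energy here is an electronic energy at B3LYP-D3(BJ)/def2-TZVP on geometries from B3LYP-D3(BJ)/def2-SVP in the gas phase, and a barrier is counted from the separated molecules. Reshaping the partners has a price, and the electronic distortion energy of partner A at B3LYP-D3(BJ)/def2-SVP in the gas phase, 11.6 kcal/mol, is larger than that of partner B, 9.6 kcal/mol. The counterpart is an electronic interaction energy of -21.3 kcal/mol between the two distorted partners at the transition state at B3LYP-D3(BJ)/def2-SVP in the gas phase. Over the whole step the calculation reaches a -44.5 kcal/mol reaction energy in electronic energy between the separate, relaxed molecules of the two sides at B3LYP-D3(BJ)/def2-TZVP//B3LYP-D3(BJ)/def2-SVP in the gas phase. It puts the climb at a barrier of 4.0 kcal/mol in electronic energy above the separated molecules at B3LYP-D3(BJ)/def2-TZVP//B3LYP-D3(BJ)/def2-SVP in the gas phase. The blind forecast of 12.5 kcal/mol for the barrier in electronic energy above the separated molecules at B3LYP-D3(BJ)/def2-TZVP//B3LYP-D3(BJ)/def2-SVP in the gas phase was 8.5 kcal/mol too high. This step's reaction energy is better taken from ωB97M-V/def2-TZVP, which on the same geometries gives -57.1 kcal/mol.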